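How high is the barrier of the step `CC(C)(C)[C:9]#[CH:5].C[B:4](C)[Cl:2]>>CC(C)(C)/[C:9](=[CH:5]/[B:4](C)C)[Cl:2]`, and how much does that figure depend on what is counted?

Two bonds have to form, C5-B4 and C9-Cl2, and one has to break, B4-Cl2. C5 is the terminal alkyne carbon and still carries its hydrogen; C9 carries the tert-butyl group. Boron keeps both methyl groups and exchanges its chlorine for C5, while the chlorine ends up on C9. C5-C9, drawn triple on the left, is drawn double on the right.

As drawn, from left to right, this step is a haloboration of an alkyne, boron and the halogen adding to one side over four centres.

Three questions are open. How high does the saddle point of this step stand above the two separated reactants? How does that height change from one kind of energy to the next? And what do other levels of theory and a continuum solvent do to it on the same geometries?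

What follows is electronic energy at ωB97M-V/def2-TZVP on geometries from B3LYP-D3(BJ)/def2-SVP in the gas phase, with each barrier counted from the separated molecules, wherever nothing else is named. Start with the bare electronic energy, where the calculation finds a barrier of 13.1 kcal/mol at ωB97M-V/def2-TZVP//B3LYP-D3(BJ)/def2-SVP in the gas phase, in electronic energy, above the separated molecules.

Now go through the kinds of energy one at a time. Zero-point energy is the first correction, and it brings a barrier of 14.2 kcal/mol at ωB97M-V/def2-TZVP//B3LYP-D3(BJ)/def2-SVP in the gas phase, in electronic energy with zero-point energy, above the separated molecules. The next quantity is the heat taken up at constant pressure on passing from the reactants to the saddle point. That quantity is the enthalpy of activation, and the step has a barrier of 13.5 kcal/mol at ωB97M-V/def2-TZVP//B3LYP-D3(BJ)/def2-SVP in the gas phase, in enthalpy, above the separated molecules. Two further choices then open up. The plain form gives a barrier of 26.8 kcal/mol at ωB97M-V/def2-TZVP//B3LYP-D3(BJ)/def2-SVP in the gas phase, in free energy (harmonic, 1 atm), above the separated molecules. Treating the low modes differently gives a barrier of 27.1 kcal/mol at ωB97M-V/def2-TZVP//B3LYP-D3(BJ)/def2-SVP in the gas phase, in free energy (low modes after Grimme, 1 atm), above the separated molecules. The change of standard state gives a barrier of 24.9 kcal/mol at ωB97M-V/def2-TZVP//B3LYP-D3(BJ)/def2-SVP in the gas phase, in free energy (harmonic, 1 M), above the separated molecules for the first treatment and a barrier of 25.2 kcal/mol at ωB97M-V/def2-TZVP//B3LYP-D3(BJ)/def2-SVP in the gas phase, in free energy (low modes after Grimme, 1 M), above the separated molecules for the second.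

The geometries now stay fixed and only the level of theory changes. Side by side, the barrier in electronic energy above the separated molecules in the gas phase, always with the saddle point and the minima on both sides as optimised at B3LYP-D3(BJ)/def2-SVP, comes to 8.8 kcal/mol at B3LYP-D3(BJ)/def2-SVP, 16.0 kcal/mol at B3LYP/6-31G(d), 15.7 kcal/mol at M06-2X/def2-TZVP and 13.1 kcal/mol at ωB97M-V/def2-TZVP. Two of these levels can be set beside the level of the geometries. Set against B3LYP-D3(BJ)/def2-SVP, B3LYP/6-31G(d)//B3LYP-D3(BJ)/def2-SVP raises the barrier, counted from the separated molecules, by 7.2 kcal/mol; both barriers are in electronic energy in the gas phase. Set against B3LYP-D3(BJ)/def2-SVP, M06-2X/def2-TZVP//B3LYP-D3(BJ)/def2-SVP raises the barrier, counted from the separated molecules, by 6.9 kcal/mol; both barriers are in electronic energy in the gas phase.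

Last comes continuum solvent, with two models for each of two solvents. Going from the gas phase to a conductor-like polarizable continuum model of acetonitrile at B3LYP-D3(BJ)/def2-SVP, in electronic energy, lowers the barrier, counted from the separated molecules, by 1.7 kcal/mol, and going from the gas phase to the SMD (solvation model based on density) continuum model of acetonitrile at B3LYP-D3(BJ)/def2-SVP, in electronic energy, lowers the barrier, counted from the separated molecules, by 1.7 kcal/mol. Going from the gas phase to a conductor-like polarizable continuum model of toluene at B3LYP-D3(BJ)/def2-SVP, in electronic energy, moves the barrier, counted from the separated molecules, by 0.8 kcal/mol: the two values count as about the same, and going from the gas phase to the SMD (solvation model based on density) continuum model of toluene at B3LYP-D3(BJ)/def2-SVP, in electronic energy, moves the barrier, counted from the separated molecules, by 0.7 kcal/mol: the two values count as about the same.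

Where does the step lead? The path closes with a reaction energy of -9.0 kcal/mol at B3LYP-D3(BJ)/def2-SVP in the gas phase, in electronic energy, between the minima at the two ends of the path. The step ends with a reaction energy of -7.0 kcal/mol at ωB97M-V/def2-TZVP//B3LYP-D3(BJ)/def2-SVP in the gas phase, in electronic energy, between the minima at the two ends of the path.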